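`[Cl:3][C:9][Cl:7].COC(=O)C[C:2]#[CH:8]`

Which bonds have to be made and which broken, and between which labelled atoms? Read the reaction as drawn, and keep your eye on C9, C8 and C2: `[Cl:3][C:9][Cl:7].COC(=O)C[C:2]#[CH:8]>>COC(=O)C[C:2]1=[CH:8][C@@:9]1([Cl:3])[Cl:7]`. As drawn, from left to right, this step is an addition of a singlet carbene to an alkyne (a cyclopropene forms).

What do you have on the left? The carbene `[Cl:3][C:9][Cl:7]` is dichlorocarbene: one carbon, C9, bearing two chlorine atoms, Cl3 and Cl7, and nothing else. Count the bonds at C9 and you get two, with no formal charge drawn. The alkyne `[CH:8]#[C:2]CC(=O)OC` is a methyl ester with a terminal triple bond between C2 and C8. C8 is the end of the chain and bears one hydrogen. C2 bears a methylene group, and that methylene group links it to the carbonyl carbon of the ester. So the ester group is attached through that methylene group, and neither alkyne carbon carries it directly.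

Now the changes. Which bonds are new? C9-C8 forms, and C9-C2 forms: the carbene carbon becomes joined to both ends of the triple bond. What happens to that triple bond? C8-C2 drops to a double bond. And what breaks? Going by the drawing, nothing: Cl3 and Cl7 are on C9 on both sides of the arrow, and the hydrogen on C8 and the methylene group on C2 stay where they are.

What, then, is new in `COC(=O)C[C:2]1=[CH:8][C:9]1([Cl:3])[Cl:7]`? You have a three-membered ring of C2, C8 and C9, and that ring holds the double bond between C2 and C8. C9 is now the ring carbon with four single bonds, two of them to chlorine.

Both barriers are electronic energies in the gas phase, counted from the complex of the two partners, on geometries from B3LYP-D3(BJ)/def2-SVP. From the separated molecules this step's barrier at B3LYP-D3(BJ)/def2-SVP reads -4.6 kcal/mol: the minus sign means that the saddle point lies below them; they first bind to a complex 5.9 kcal/mol below them, and from that complex the barriers here are counted. Keep basis-set superposition in mind: with a double-zeta basis, partners that sit close use each other's basis functions, so the complex and the saddle point both come out a few kcal/mol too low relative to the separated molecules. From B3LYP-D3(BJ)/def2-SVP to ωB97M-V/def2-TZVP this step's barrier goes from 1.3 kcal/mol to 3.9 kcal/mol: by +2.6 kcal/mol. Over 111 steps of the class, computed alike, that change has a median of +3.5 kcal/mol; its middle eight tenths run from +2.4 kcal/mol to +5.5 kcal/mol: this step lies inside that span. The barrier at B3LYP-D3(BJ)/def2-SVP with the class's median added came within 2.0 kcal/mol of the barrier at ωB97M-V/def2-TZVP in eight of ten or more of these steps: allow for as much on a next step of the class. This step's own sum, 4.8 kcal/mol, misses its barrier at ωB97M-V/def2-TZVP by 0.9 kcal/mol: within the allowance; with nothing added the two barriers lie 2.6 kcal/mol apart; this step is one of the 111 steps counted.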